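In `C[C:1](=O)[O:5]/[CH:4]=[CH:2]\[CH:3]=[N:8]\Cc1ccccc1>>C[C:1](=O)[N:8](Cc1ccccc1)/[CH:3]=[CH:2]\[CH:4]=[O:5]`, the bond N8-C1 has to be made and the bond O5-C1 has to be broken. As drawn, from left to right, this step is a 1,5-shift of an acyl group from oxygen to nitrogen.

What is the reactant? It is an open chain that holds an ester and an imine. C1 is the carbonyl carbon of an acetyl group: it bears a methyl group and a doubly bonded oxygen, and its third link runs to O5. O5 is joined to C1 on one side and to C4 on the other. C4 carries one hydrogen and is doubly bonded to C2. C2 carries one hydrogen and is singly bonded to C3. C3 carries one hydrogen and is doubly bonded to N8, the imine nitrogen, whose other substituent is a benzyl group. O5 and C3 are drawn on the same side of the double bond between C4 and C2.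

Which other bonds change? The chain O5, C4, C2, C3, N8 links the two sites of the acetyl group, and every bond along it is involved. C4-O5 rises to a double bond, and C2-C4 drops to a single bond. C3-C2 rises to a double bond, and N8-C3 drops to a single bond.

What is new in the product, `C[C:1](=O)[N:8](/[CH:3]=[CH:2]\[CH:4]=[O:5])Cc1ccccc1`? N8 is now an amide nitrogen, bearing the acetyl group, the benzyl group and C3. C4 and O5 form an aldehyde end. N8 and C4 are drawn on the same side of the new double bond between C3 and C2.

On geometries from B3LYP-D3(BJ)/def2-SVP throughout: electronic energies in the gas phase, with barriers from the reactant at its lowest located minimum. At B3LYP/def2-SVP this step's barrier is 17.0 kcal/mol, at B3LYP-D3(BJ)/def2-SVP 11.0 kcal/mol: a move by -6.0 kcal/mol. The class's own record, 96 steps computed alike: a median move of -2.5 kcal/mol, eight of ten from -4.8 kcal/mol to -0.6 kcal/mol: this step lies under the lower end of that span. Add the class's median to a barrier at B3LYP/def2-SVP: in eight of ten or more of these steps the sum lay within 2.3 kcal/mol of the barrier at B3LYP-D3(BJ)/def2-SVP; on a next step of the class allow for as much. For this step the sum is 14.5 kcal/mol and the barrier at B3LYP-D3(BJ)/def2-SVP 11.0 kcal/mol: 3.5 kcal/mol apart, outside the allowance; without the median added the miss is 6.0 kcal/mol; this step is one of the 96 steps counted.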